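What happens, bond by bond and in energy, in the reaction `CO/[CH:2]=[CH:7]/CCC/[CH:6]=[C:5](\F)[CH:4]=[CH2:9]>>CO[C@H:2]1[CH2:9][CH:4]=[C:5](F)[C@@H:6]2CCC[C@@H:7]21`?

A methoxy group sits on C2, and C2 is double-bonded to C7. A fluorine sits on C5, which stands between C4 and C6 in the chain C9, C4, C5, C6, with double bonds at C9-C4 and C5-C6. A chain of three methylene groups links C6 to C7. Two bonds form, C9-C2 and C6-C7. The bonds C9-C4, C5-C6 and C2-C7 each drop to a single bond, and C4-C5 rises to a double bond. The drawn product has a six-membered ring fused to a five-membered ring.

As drawn, from left to right, this step is an intramolecular Diels-Alder reaction.

From the structures the forecaster reasoned that the methoxy group on C2 and the fluorine on C5 would make a mildly polarised pairing. It reasoned that C7 would reach toward C6 before C2 engaged C9. The three-carbon tether should hold C7 close to C6 from the outset. The forecaster expected a single concerted stage with no intermediate. It also expected a central transition state, since both forming bonds should be substantially made there. For the barrier, the forecaster reasoned that the fluorinated diene would be only modestly activated and that the enol ether would be poorly matched to it.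

Now the path. The level is B3LYP-D3(BJ)/def2-SVP in the gas phase, the energies are given in electronic energy and a barrier is counted from the minimum at the reactant end of the path, unless something else is named. For the bonds, by bond order is meant the Wiberg bond order in the IAO basis.

The bonds to look at are C9-C2 and C6-C7. At 24% of the stretch of the path in which the bonds change, the electronic energy at B3LYP-D3(BJ)/def2-SVP in the gas phase is 20.8 kcal/mol above the minimum at the reactant end of the path, with C9-C2 at 2.45 Å (bond order 0.14), C6-C7 at 2.42 Å (0.14).

Where does the transition state lie? The transition state is reached at 46% of the stretch of the path in which the bonds change. The blind forecast that the transition state would be central does not hold: the two forming bonds have made 38% of their change in bond order at the transition state, on average: by that measure (under 40% early, over 60% late) it is early; where it lies on the way, in per cent of the stretch, is another measure.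

Do the two bonds change together or one after the other? The blind forecast that C6-C7 would change before C9-C2 along the path does not hold: along the path C6-C7 and C9-C2 change together. Bond by bond, C6-C7 is half changed at 52% of the stretch of the path in which the bonds change, and C9-C2 is half changed at 53% of that stretch.

How many stages does the path have? The blind forecast that the path would run in one stage holds: the path has a single stage.

How high is the barrier? The calculation gives a 31.6 kcal/mol barrier at ωB97M-V/def2-TZVP//B3LYP-D3(BJ)/def2-SVP in the gas phase, in electronic energy, above the minimum at the reactant end of the path. The path's own figure is a 26.5 kcal/mol barrier at B3LYP-D3(BJ)/def2-SVP in the gas phase, in electronic energy, above the minimum at the reactant end of the path. The blind forecast of 24.0 kcal/mol for the barrier in electronic energy above the minimum at the reactant end of the path at B3LYP-D3(BJ)/def2-SVP in the gas phase was 2.5 kcal/mol too low.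

C9-C2 and C6-C7 are the bonds to read again. At 95% of the stretch of the path in which the bonds change, the electronic energy at B3LYP-D3(BJ)/def2-SVP in the gas phase is 11.5 kcal/mol below the minimum at the reactant end of the path, with C9-C2 at 1.68 Å (bond order 0.92), C6-C7 at 1.72 Å (0.90). The path goes on beyond the point at 95% of that stretch: the energy there is still 21.7 kcal/mol above the minimum at the product end of the path. The step has a -33.2 kcal/mol reaction energy at B3LYP-D3(BJ)/def2-SVP in the gas phase, in electronic energy, between the minima at the two ends of the path.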